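The forecaster could see the two drawn structures, the list of bonds that change, and the chair shape of the six reacting atoms. It could see no energy, no distance and no bond order. The reactant is `C=CO[C@H](C=C)OCC`, with labels `CCO[C@H:5]([O:1][CH:4]=[CH2:2])[CH:8]=[CH2:7]`, and the product is `CCO/C=C\CCC=O`.

What do the drawings alone say? C5 carries two oxygen atoms: O1, which leads on to the vinyl group made of C4 and C2, and the oxygen of the ethoxy group. C5 also carries the vinyl group made of C8 and C7. In the product O1-C5 is lost and C2-C7 is a new bond. C4-O1 rises to a double bond, and C5-C8 rises to a double bond as well. C2-C4 drops to a single bond, and C8-C7 drops to a single bond. The ethoxy group stays on C5 throughout.

How high did the forecaster think the barrier would be? The forecaster reasoned that positive character would build on the fragment from C5 to C7 while O1 and its neighbours took up negative character. It reasoned that a lone pair of the ethoxy oxygen would stabilise that positive character at C5. The same group was expected to stabilise the new double bond in the product. From both effects the forecaster concluded that the barrier should lie below that of an allyl vinyl ether without the substituent.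

Which distances did it foresee? The forecaster pictured a dissociative saddle point, in which O1-C5 would be stretched beyond the usual while C2-C7 would still be long.

Where on the path would the saddle point lie? The forecaster expected a strongly exothermic reaction, since a carbonyl group and a stabilised enol ether would replace a vinyl ether and a bond to the carbon with two oxygens. It argued that such a release of energy would favour an early transition state.

Now the geometry of the optimised structures. The bond that breaks starts with an O1-C5 distance of 1.43 Å at the reactant end of the path. At the saddle point the calculation finds an O1-C5 distance of 2.01 Å at the transition state. On this bond, the forecast of 2.05 Å for O1-C5 was 0.04 Å too long, which counts as a hit.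

The other end of the ring comes next. The two methylene carbons stand at a C2-C7 distance of 2.48 Å, on the way to a C2-C7 distance of 1.55 Å at the product end of the path. The blind forecast of 2.35 Å for C2-C7 at the transition state was 0.13 Å too short, which counts as a hit.

How far has each bond come? A word on the measures is needed here: bond orders are Wiberg bond orders in the IAO basis and charges are IAO charges, at B3LYP-D3(BJ)/def2-SVP. By that count O1-C5 has covered 63% of the way to its product bond order at the transition state, while C2-C7 has covered 26% of the way to its product bond order. Over both, on average the two forming and breaking bonds stand at 45% of their change in bond order. As to the place of the saddle point on the path: the blind forecast that the transition state would be early does not hold: the saddle point is central.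

What does the climb cost? For everything that concerns energy, energies are given in electronic energy at M06-2X/def2-TZVP//B3LYP-D3(BJ)/def2-SVP in the gas phase, unless something else is named, and a barrier is counted from the minimum at the reactant end of the path. The product side gives a reaction energy of -13.0 kcal/mol in electronic energy between the minima at the two ends of the path at M06-2X/def2-TZVP//B3LYP-D3(BJ)/def2-SVP in the gas phase. The saddle point of the chair stands at a barrier in electronic energy above the minimum at the reactant end of the path at M06-2X/def2-TZVP//B3LYP-D3(BJ)/def2-SVP in the gas phase that comes to 30.4 kcal/mol. Regarding that height, the blind forecast of 25.0 kcal/mol for the barrier in electronic energy above the minimum at the reactant end of the path at M06-2X/def2-TZVP//B3LYP-D3(BJ)/def2-SVP in the gas phase was 5.4 kcal/mol too low.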